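`[H]/[C-:4]=[O+:2]\C(N)=C\N.C#[CH:7]`

The atoms at which the bonds change in this case form a ring of three: C4, H7 and C7. C4 is the carbon of `[H]/[C-:4]=[O+:2]\C(N)=C\N` that carries the formal negative charge and is drawn with a double bond to the positively charged O2. C7 and H7 are a carbon of the alkyne `C#[CH:7]` and the hydrogen attached to it. In the product `C#[C:7][CH2:4][O:2]/C(N)=C/N` C4 has become a saturated carbon that holds both the former H7 and C7, and it is joined to O2 by a single bond. The whole change is written as `[H]/[C-:4]=[O+:2]\C(N)=C\N.C#[CH:7]>>C#[C:7][CH2:4][O:2]/C(N)=C/N`.

Reading the two sides against each other, C4-H7 forms, C4-C7 forms and C7-H7 breaks. The carbon atom C4 thus enters the bond between C7 and H7, and the alkyne fragment ends up attached to C4 through C7. The diaminovinyl group on O2 appears unchanged on both sides.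

The drawn structures leave several matters open. Where on the path does the transition state lie? How far has each of the three bonds come at that point? Does the new carbon-carbon bond keep pace with the transfer of the hydrogen? And how high is the barrier?

Two conventions are needed for what comes next. On energies, unless something else is named, an energy here is an electronic energy at B3LYP-D3(BJ)/def2-SVP in the gas phase, and a barrier is counted from the complex of the two partners. On the electronic descriptors, bond orders are Wiberg bond orders in the IAO basis and charges are IAO charges.

The place to look is the top of the energy profile, and there the position of H7 between its two carbon atoms, together with the distance that still separates C4 from C7. The calculation gives the following: 37% into the stretch of the path in which the bonds change, the electronic energy at B3LYP-D3(BJ)/def2-SVP in the gas phase stands at 12.8 kcal/mol above the complex of the two partners; C4-H7 is 1.27 Å long (bond order 0.56), C4-C7 is 2.35 Å long (0.39), C7-H7 is 1.42 Å long (0.37). As for the location of the saddle point, the transition state lies at 37% of the stretch of the path in which the bonds change.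

The question of sequence concerns the carbon-carbon bond against the hydrogen transfer. According to the calculation, along the path C4-C7 lags behind C4-H7.

Beyond the saddle point the interest shifts to the contact between C4 and C7, and to what remains between C7 and the hydrogen it held at the outset. On the product side of the path, 76% into the stretch of the path in which the bonds change, the electronic energy at B3LYP-D3(BJ)/def2-SVP in the gas phase stands at -23.2 kcal/mol above the complex of the two partners; C4-H7 is 1.09 Å long (bond order 0.94), C4-C7 is 2.13 Å long (0.71), C7-H7 is 2.41 Å long (0.00).

There remains the height of the barrier. For the path described above the calculation gives a barrier in electronic energy above the complex of the two partners at B3LYP-D3(BJ)/def2-SVP in the gas phase that comes to 12.8 kcal/mol. A single-point evaluation on the same geometries gives a barrier in electronic energy above the complex of the two partners at ωB97M-V/def2-TZVP//B3LYP-D3(BJ)/def2-SVP in the gas phase that comes to 18.4 kcal/mol.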